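How high is the barrier for this ring to open, and what does the transition state look like?

Good question, and the best way to answer it is to reason forward from the drawing. The forecaster could see the two structures and the bonds that change, but it could see no number from the calculation. Here is the drawing it had: `C[C@H:6]1[C:3](=O)[CH:7]=[C:2]1c1cccc(C(F)(F)F)c1>>C/[CH:6]=[C:2](\c1cccc(C(F)(F)F)c1)[CH:7]=[C:3]=O`.

Read the left side first. A four-membered ring runs through C2, C3, C6 and C7. C3 carries the carbonyl oxygen, C6 carries a methyl group and one hydrogen, C2 carries the aryl ring with its trifluoromethyl group, and C7 carries one hydrogen. C7-C2 is the double bond of the ring. On the right side the ring is gone, and a chain runs from C6 through C2 and C7 to C3, which keeps its oxygen. C3-C6 breaks. C7-C2 drops to a single bond, C3-C7 rises to a double bond and C2-C6 rises to a double bond.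

As drawn, from left to right, this step is an electrocyclic ring opening of a cyclobutenone to a vinylketene.

Let us take the forecast first and the calculation afterwards. The forecaster expected the methyl group on C6 to stabilize that carbon as the bond stretched. It reasoned that the aryl group on C2 would add stabilization through conjugation. It judged that the carbonyl on C3 would predispose the ring to open. These effects should bring the barrier somewhat below that of an unsubstituted cyclobutenone.

The forecaster pictured the breaking bond as clearly stretched at the top of the path. It reasoned that bond breaking and the shift of the pi electrons would run in concert. The forecaster concluded that the transition state would be central, neither clearly early nor clearly late.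

Now we turn to the calculation. What follows is electronic energy at ωB97M-V/def2-TZVP on geometries from B3LYP-D3(BJ)/def2-SVP in the gas phase wherever nothing else is named, with each barrier counted from the reactant at its lowest located minimum. The path runs in one stage.

Start with the height of the climb. The calculation gives a barrier of 27.7 kcal/mol in electronic energy above the reactant at its lowest located minimum at ωB97M-V/def2-TZVP//B3LYP-D3(BJ)/def2-SVP in the gas phase. The blind forecast of 27.0 kcal/mol for the barrier in electronic energy above the reactant at its lowest located minimum at ωB97M-V/def2-TZVP//B3LYP-D3(BJ)/def2-SVP in the gas phase came out 0.7 kcal/mol too low, which counts as a hit. Setting the open chain against the ring gives a reaction energy in electronic energy between the separate, relaxed molecules of the two sides at ωB97M-V/def2-TZVP//B3LYP-D3(BJ)/def2-SVP in the gas phase that comes to 1.3 kcal/mol.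

The breaking bond comes next. In the optimised structures we find C3-C6 at 1.57 Å at the reactant end of the path and C3-C6 at 2.09 Å at the transition state. The forecast of 2.10 Å for C3-C6 came out 0.01 Å too long, which counts as a hit.

Now let us look at the electrons. Charges are IAO charges and bond orders are Wiberg bond orders in the IAO basis, at B3LYP-D3(BJ)/def2-SVP. Take the two ends of the breaking bond one at a time. The first end shows 0.37 e on C3 at the reactant end of the path and 0.39 e on C3 at the transition state. The other end shows -0.15 e on C6 at the reactant end of the path and -0.20 e on C6 at the transition state.

Last comes the look of the saddle point. The breaking bond shows a bond order of 0.43 for C3-C6. Around it stand a bond order of 1.35 for C3-C7, a bond order of 1.29 for C2-C6 and a bond order of 1.35 for C7-C2. C3-C6 stands at 56% of its change in bond order. The blind forecast that the transition state would be central holds: this is a central transition state.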